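`CC/[CH:4]=[CH:6]/[CH2:8][O:1][C:7](SC)=[S:2]`

A: The ring to watch runs through six atoms, O1, C7, S2, C4, C6 and C8, in `CC/[CH:4]=[CH:6]/[CH2:8][O:1][C:7](SC)=[S:2]>>CC[C@H:4]([CH:6]=[CH2:8])[S:2][C:7](SC)=[O:1]`.

B: What is the step, and what has to change in that ring?

A: The step drawn here, read from left to right, is a [3,3] rearrangement of an O-allylic thiono compound to the S-allylic thiolo compound, drawn as one step. S2-C4 forms and O1-C8 breaks. C7-O1 rises to a double bond while S2-C7 drops to a single bond. C8-C6 rises to a double bond and C6-C4 drops to a single bond. C4 carries the ethyl group, C8 is a methylene end, and C7 keeps its methylthio group.

B: Then the open questions are these. How long are the two bonds at the saddle point, and which of them has moved further?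

A: The optimised boat structure has lengths of 2.63 Å for S2-C4 and 1.96 Å for O1-C8 at the transition state. The bond that breaks starts from an O1-C8 distance of 1.45 Å at the reactant end of the path, and the new bond ends at an S2-C4 distance of 1.86 Å at the product end of the path.

B: How far has each come in terms of bonding?

A: The charges are IAO charges and the bond orders are of Wiberg's kind, in the IAO basis, at B3LYP-D3(BJ)/def2-SVP. O1-C8 has covered 58% of the way to its product bond order at the transition state, while S2-C4 has covered 29% of the way to its product bond order. Along the path O1-C8 changes before S2-C4.

B: Where does that place the saddle point, and is there any intermediate on the way?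

A: The transition state is central, and the path runs in one stage. On average the two forming and breaking bonds stand at 43% of their change in bond order at the transition state.

B: What motion carries the atoms across?

A: The saddle point has a single imaginary frequency of 333i cm-1, and O1-C8 makes up 77% of the stretching of the two forming and breaking bonds in the imaginary mode.

B: Does the oxygen take up electrons as its bond to C8 opens?

A: The calculation sets a charge of -0.30 e on O1 at the reactant end of the path beside a charge of -0.39 e on O1 at the transition state.

B: How high is the climb, and where does the step end?

A: What follows is enthalpy at ωB97M-V/def2-TZVP on geometries from B3LYP-D3(BJ)/def2-SVP in the gas phase, with each barrier counted from the reactant at its lowest located minimum, wherever nothing else is named. In the calculation, the climb comes out as a barrier of 28.0 kcal/mol at ωB97M-V/def2-TZVP//B3LYP-D3(BJ)/def2-SVP in the gas phase, in enthalpy, above the reactant at its lowest located minimum. The step closes with a -13.3 kcal/mol reaction energy at ωB97M-V/def2-TZVP//B3LYP-D3(BJ)/def2-SVP in the gas phase, in enthalpy, between the reactant and the product, each at its lowest located minimum.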